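Which bonds have to be made and broken, atom by atom, in `C[CH2:9][OH:7].Clc1ccccc1[CH:8]=[O:4]>>C[CH:9]=[O:7].Clc1ccccc1[CH2:8][OH:4]`?

As drawn, from left to right, this step is an uncatalysed transfer of two hydrogens from an alcohol to a carbonyl group. H9-C8 and H7-O4 form; H9-C9 and O7-H7 break. The alcohol on the left is ethanol, `C[CH2:9][OH:7]`: its C9 carries a methyl group, a further hydrogen, H9 and O7, and H7 sits on O7. The carbonyl partner is ortho-chlorobenzaldehyde, `[O:4]=[CH:8]c1ccccc1Cl`. Its C8 carries a hydrogen of its own and the benzene ring, chlorine stands on the ring carbon next to the one joined to C8, and O4 is doubly bonded to C8. H9 passes from C9 to C8, and H7 passes from O7 to O4. C9-O7 rises to a double bond, and C8-O4 drops to a single bond. On the right stands acetaldehyde, `C[CH:9]=[O:7]`, whose C9 bears the methyl group, one hydrogen and O7. Beside it stands ortho-chlorobenzyl alcohol, `[OH:4][CH2:8]c1ccccc1Cl`, whose C8 bears two hydrogens, one of them the former H9, and whose O4 bears the former H7.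

As its zero a barrier has the separated molecules; every barrier here is an electronic energy at B3LYP-D3(BJ)/def2-SVP; no structure was relaxed in a solvent model: each such model acts on the gas-phase geometries as they are. This step has a barrier of 20.2 kcal/mol in a conductor-like polarizable continuum model of acetonitrile and one of 19.4 kcal/mol in the SMD (solvation model based on density) continuum model of acetonitrile; the shift with the change of model is -0.8 kcal/mol. Looking at all 249 counted steps of this class, a median shift of -0.8 kcal/mol is found, and a span of -1.0 kcal/mol to -0.5 kcal/mol for eight of ten; this step is one of the counted; it lies within that span. Should a further step of the class come up, the class's rule gives that step's barrier in the SMD model of acetonitrile as the one in the conductor-like model of acetonitrile less 0.8 kcal/mol; the margin that goes with the estimate is 0.3 kcal/mol, the farthest that the span runs from its median; such a margin leaves each model's own error aside. For the step at hand, 20.2 kcal/mol less 0.8 kcal/mol gives 19.4 kcal/mol, the very value computed in the SMD model of acetonitrile, to the tenth; with nothing taken off the gap would be 0.8 kcal/mol. On the same geometries the more reliable ωB97M-V/def2-TZVP puts this step's gas-phase barrier 8.0 kcal/mol higher than B3LYP-D3(BJ)/def2-SVP does.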